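`N#C/[CH:8]=[CH:1]\[CH:6]=[CH2:4].N#C[C:5]#[CH:3]>>N#C[C@H:8]1[CH:1]=[CH:6][CH2:4][CH:3]=[C:5]1C#N`

`CO/[CH:8]=[CH:1]\[CH:6]=[CH2:4].N#C[C:5]#[CH:3]>>CO[C@@H:8]1[CH:1]=[CH:6][CH2:4][CH:3]=[C:5]1C#N`

Read from left to right, both reactions drawn here are of one class: each is a Diels-Alder reaction with an alkyne as the dienophile.

One group separates these two structures: the cyano member has a cyano group on C8 of the diene, and the methoxy member has a methoxy group, attached through its oxygen, on that carbon. Each diene is an open chain of four carbons, C4, C6, C1 and C8, with a methylene end at C4 and double bonds C4-C6 and C1-C8 on either side of the single bond C6-C1. The partner in both reactions is one alkyne, with C3 carrying a hydrogen and C5 carrying a cyano group. Two new bonds form: C4-C3 and C8-C5. Each joins a diene end to an alkyne carbon. C4-C6 drops to a single bond, C1-C8 drops to a single bond, C6-C1 rises to a double bond, and C3-C5 goes from a triple to a double bond. No atom or group leaves. The changed group sits directly on a reacting atom: C8 gains a bond to C5. Each product is a six-membered ring with double bonds at C6-C1 and C3-C5, a methylene at C4, and C8 as a stereocentre bearing a hydrogen. The cyano member's product has cyano groups on the neighbouring ring atoms C8 and C5; the methoxy member's has its methoxy group on C8 and its cyano group on C5.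

The zero of both barriers is the separated molecules; all barriers here are electronic energies from one level, B3LYP-D3(BJ)/def2-SVP; both media are asked on one set of geometries, optimised in the gas phase; gaps of 1.0 kcal/mol or less are left uncalled.

The cyano member's barrier stands at 17.3 kcal/mol and the methoxy member's at 11.8 kcal/mol in the gas phase; between the two lies a gap of 5.5 kcal/mol, the methoxy member being the lower.

The barriers in a conductor-like polarizable continuum model of acetonitrile are 17.1 kcal/mol for the cyano member and 11.9 kcal/mol for the methoxy member; the gap is 5.2 kcal/mol, and the lower barrier is the methoxy member's.

Between the gas phase and the conductor-like model of acetonitrile the two barriers move by -0.2 kcal/mol (the cyano member) and +0.1 kcal/mol (the methoxy member); the gap, the methoxy member's barrier less the cyano member's, goes from -5.5 kcal/mol to -5.2 kcal/mol: a move of 0.3 kcal/mol.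

Among 61 counted pairs that 81 reactions of the class form, the sizes of the moves have these medians: 1.3 kcal/mol for a barrier, 0.5 kcal/mol for a gap; for eight of ten gaps the move is 0.9 kcal/mol or less; 39 of the pairs have a gap that is called in the gas phase: in the conductor-like model of acetonitrile the order is kept in 37 of these, turned round in none and too close to call in 2; the count holds this pair too.

Should a further pair of this class come up, the gap in the gas phase carries over to the conductor-like model of acetonitrile as it is, within 0.9 kcal/mol in eight cases of ten; a single barrier is another matter: its median move, 1.3 kcal/mol, is at least twice the gap's, 0.5 kcal/mol; how true the continuum model is lies outside these numbers.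

The gap of this pair moves by 0.3 kcal/mol, which lies within the 0.9 kcal/mol of eight in ten; the order of the two holds, with the methoxy member the lower in the gas phase as in the conductor-like model of acetonitrile.

How often such an estimate holds was counted on some computed cases of the class; for further cases it may hold less often.

With the geometries unchanged, a better level, ωB97M-V/def2-TZVP, gives gas-phase barriers of 24.2 kcal/mol for the cyano member and 19.5 kcal/mol for the methoxy member.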